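Start with the bonds that have to be made and broken, read off the drawing: `Fc1cc(F)cc([C@H:5]2[CH:1]=[CH:7][S:9]2)c1>>Fc1cc(F)cc(/[CH:5]=[CH:1]/[CH:7]=[S:9])c1`.

As drawn, from left to right, this step is a four-electron ring opening of a 2H-thiete.

In the drawing, S9-C5 breaks, and it is the one sigma bond that has to be taken apart. No pair of atoms becomes newly joined: what remains are changes of bond type along the chain of atoms that stays connected. C1-C5 rises to a double bond, S9-C7 rises to a double bond, and C7-C1 drops to a single bond.

The reactant is a four-membered ring of three carbons and one sulfur. In it, S9 holds single bonds to C5 and C7, C7-C1 is the double bond, and C1-C5 is single. C5 is the saturated carbon of the ring and a stereocentre as drawn. The substituent on the reacting atoms is a phenyl ring on C5, with a fluorine at each meta position; C1 and C7 bear hydrogen alone, and S9 bears nothing beyond its two ring bonds. The product is an open-chain thioaldehyde: S9 stands at one end of the chain, held by C7 alone, and the phenyl ring stands at the other end, on C5. C1-C5 is drawn trans, and C5 is no stereocentre in the product.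

The level is B3LYP-D3(BJ)/def2-SVP in the gas phase, for geometries and harmonic frequencies too; in this class one molecule becomes another; both reaction energies are taken between the reactant and the product, each at its lowest located minimum, the reactant side's energy being taken off the product side's; 298.15 K, every species an ideal gas at 1 atm; the entropy term means minus the temperature times the entropy of the product side less that of the reactant side, so lost entropy shows as a plus. The correction of this step is -0.5 kcal/mol: its reaction energy is -13.8 kcal/mol in electronic energy and -14.3 kcal/mol in free energy. The number of molecules stays the same, so translation and nearly all rotation carry over: the entropy term alone comes to -0.9 kcal/mol; beside the entropy term stands +0.4 kcal/mol of zero-point energy and thermal enthalpy. Whatever the class, over 17,607 computed steps in which one molecule becomes another, the largest with 26 non-hydrogen atoms, the median of the corrections is +0.1 kcal/mol and four in five fall between -1.6 kcal/mol and +3.1 kcal/mol; without a class to go by, the rule by the count of molecules gives the estimate: the electronic reaction energy itself, with a margin of 3.0 kcal/mol. -1.0 kcal/mol is the median correction of 106 counted steps of this one class; four in five of them lie from -1.6 kcal/mol to -0.2 kcal/mol; this step lies inside that range. To estimate the reaction energy in free energy of a further step of this class, take 1.0 kcal/mol off its electronic reaction energy and allow a margin of 0.8 kcal/mol, and at least four in five of the counted corrections lie that near the median; it is the correction's spread that the margin measures: how accurate the reaction energy is at this level is another matter; the class's margin, 0.8 kcal/mol, is more than half of its median correction's 1.0 kcal/mol: the class's rule tells the sign of the correction rather than its size. This step by the count of molecules: -13.8 kcal/mol unchanged, against -14.3 kcal/mol from the calculation, a gap of 0.5 kcal/mol, inside the count's margin of 3.0 kcal/mol. With the class known, -13.8 kcal/mol less 1.0 kcal/mol comes to -14.8 kcal/mol, which leaves 0.5 kcal/mol to the computed -14.3 kcal/mol, inside the class's margin of 0.8 kcal/mol; of the two rules neither lands nearer. On the same geometries the more reliable ωB97M-V/def2-TZVP gives this step an electronic reaction energy of -6.2 kcal/mol.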